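The forecaster could see the structures, the bonds that change, the level and the medium, and it could see no number of the calculation. The step as drawn is `COC(=O)O[C:3](/[CH:5]=[CH:4]/CCC[CH:6]=[CH2:9])=[CH2:2]>>COC(=O)O[C:3]1=[CH:5][C@@H:4]2CCC[C@@H:6]2[CH2:9][CH2:2]1`.

As drawn, from left to right, this step is an intramolecular Diels-Alder reaction.

What do the structures themselves show? In the open chain, C3 carries the oxygen of a methyl carbonate group. C3 is double-bonded to C2 and singly bonded to C5, and C5 is double-bonded to C4. Three methylene groups link C4 to C6, and C6 is double-bonded to the terminal carbon C9. Two bonds form, C4-C6 and C2-C9. C5-C3 rises to a double bond, while C4-C5, C3-C2 and C6-C9 each drop to a single bond. The product holds a six-membered ring fused to a five-membered ring.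

What would someone expect from these drawings alone? The forecaster reasoned that the carbonate oxygen would act as a pi donor and lower the barrier. It also reasoned that the alkene carried no acceptor, so the electronic driving force should stay limited. The forecaster expected a barrier typical of a donor diene meeting a plain alkene.

For the two distances, the forecaster argued that the short tether would hold C4-C6 in place, so that this bond should be the shorter one. It reasoned that the oxygen on C3 would push the other way by favouring C2-C9, and that the asymmetry should therefore stay moderate. For the position of the saddle point, the forecaster concluded that the transition state would be central, since the step would release energy and the forming bonds would still be long.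

How high is the climb? Energies are given in electronic energy with zero-point energy at PBE0-D3(BJ)/def2-TZVP//B3LYP-D3(BJ)/def2-SVP in the gas phase, unless something else is named, and a barrier is counted from the minimum at the reactant end of the path. The path runs in one stage. End to end, the step comes to a reaction energy of -41.5 kcal/mol in electronic energy with zero-point energy between the minima at the two ends of the path at PBE0-D3(BJ)/def2-TZVP//B3LYP-D3(BJ)/def2-SVP in the gas phase. The climb to the saddle point comes out as a barrier of 18.3 kcal/mol in electronic energy with zero-point energy above the minimum at the reactant end of the path at PBE0-D3(BJ)/def2-TZVP//B3LYP-D3(BJ)/def2-SVP in the gas phase. The blind forecast of 24.5 kcal/mol for the barrier in electronic energy with zero-point energy above the minimum at the reactant end of the path at PBE0-D3(BJ)/def2-TZVP//B3LYP-D3(BJ)/def2-SVP in the gas phase came out 6.2 kcal/mol too high.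

How long are the two new bonds at the saddle point? The optimised structure has a C4-C6 distance of 2.32 Å at the transition state. The forecast of 2.15 Å for C4-C6 came out 0.17 Å too short. The other forming bond appears in the same structure as a C2-C9 distance of 2.17 Å. The forecast of 2.35 Å for C2-C9 came out 0.18 Å too long. For scale, the finished molecule has a C4-C6 distance of 1.55 Å at the product end of the path and a C2-C9 distance of 1.53 Å. The motion across the saddle point belongs to a single imaginary frequency of 498i cm-1. C4-C6 makes up 41% of the stretching of the two forming bonds in the imaginary mode, and C2-C9 makes up 59% of the stretching of the two forming bonds in the imaginary mode.

How far has the electronic change come at that point? Bond orders are Wiberg bond orders in the IAO basis and charges are IAO charges, at B3LYP-D3(BJ)/def2-SVP. The calculation has a bond order of 0.32 for C4-C6 at the transition state and a bond order of 0.41 for C2-C9. Along the reacting chain stand a bond order of 1.35 for C5-C3, a bond order of 1.50 for C4-C5 and a bond order of 1.45 for C3-C2. The terminal alkene shows a bond order of 1.52 for C6-C9. C4-C6 stands at 32% of its change in bond order, and C2-C9 stands at 40% of its change in bond order. The two forming bonds have made 36% of their change in bond order on average. The computed structure has a synchronicity of 0.89 at the transition state. The blind forecast that the transition state would be central does not hold: the transition state is early.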